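Let us write the bonds against the drawing, `CC(=O)c1ccc([CH2:2][CH2:6][S@:1](C)=[O:5])cc1>>CC(=O)c1ccc([CH:2]=[CH2:6])cc1.C[S:1][OH:5]`: H2-O5 forms, H2-C2 breaks and C6-S1 breaks, S1-O5 drops to a single bond, and C2-C6 rises to a double bond. H2 moves from carbon to oxygen. S1 keeps its methyl group and O5, and that fragment is `CSO`. The carbon skeleton is left as `C=Cc1ccc(C(C)=O)cc1`, with the acetyl group on the ring drawn alike on both sides.

As drawn, from left to right, this step is a sulfoxide syn elimination.

Now, how high is this step? There is one saddle point, and several correct numbers can be quoted for it. Which kind of energy do we take? From which starting point do we count? How far does the number move with each choice?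

We fix our convention on the board: what follows is electronic energy at ωB97M-V/def2-TZVP on geometries from B3LYP-D3(BJ)/def2-SVP in the gas phase, with each barrier counted from the reactant at its lowest located minimum, wherever nothing else is named. For the bare electronic energy, the calculation finds a barrier of 33.7 kcal/mol above the reactant at its lowest located minimum, in electronic energy at ωB97M-V/def2-TZVP//B3LYP-D3(BJ)/def2-SVP in the gas phase.

Let us go through the kinds of energy one at a time. We begin with the zero-point term, and the computed saddle point stands at a barrier of 29.7 kcal/mol above the reactant at its lowest located minimum, in electronic energy with zero-point energy at ωB97M-V/def2-TZVP//B3LYP-D3(BJ)/def2-SVP in the gas phase. Beside that figure, at B3LYP-D3(BJ)/def2-SVP in the gas phase, electronic energy with zero-point energy in place of electronic energy lowers the barrier, counted from the reactant at its lowest located minimum, by 4.0 kcal/mol.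

The enthalpy of activation is the difference in enthalpy between the saddle point and the reactant, the heat taken up at constant pressure in reaching the transition state. For our step we have a barrier of 29.7 kcal/mol above the reactant at its lowest located minimum, in enthalpy at ωB97M-V/def2-TZVP//B3LYP-D3(BJ)/def2-SVP in the gas phase. Next to it, at B3LYP-D3(BJ)/def2-SVP in the gas phase, enthalpy in place of electronic energy lowers the barrier, counted from the reactant at its lowest located minimum, by 4.0 kcal/mol.

Free energy is the next kind on our list, and here the saddle point stands at a barrier of 29.8 kcal/mol above the reactant at its lowest located minimum, in free energy (harmonic, 1 atm) at ωB97M-V/def2-TZVP//B3LYP-D3(BJ)/def2-SVP in the gas phase. Alongside this, at B3LYP-D3(BJ)/def2-SVP in the gas phase, free energy (harmonic, 1 atm) in place of electronic energy lowers the barrier, counted from the reactant at its lowest located minimum, by 3.9 kcal/mol.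

The low modes are the next thing we vary, which brings us to a barrier of 29.8 kcal/mol above the reactant at its lowest located minimum, in free energy (low modes after Grimme, 1 atm) at ωB97M-V/def2-TZVP//B3LYP-D3(BJ)/def2-SVP in the gas phase. Then we turn to the standard state and write down a barrier of 29.8 kcal/mol above the reactant at its lowest located minimum, in free energy (harmonic, 1 M) at ωB97M-V/def2-TZVP//B3LYP-D3(BJ)/def2-SVP in the gas phase. With both choices applied at once, we arrive at a barrier of 29.8 kcal/mol above the reactant at its lowest located minimum, in free energy (low modes after Grimme, 1 M) at ωB97M-V/def2-TZVP//B3LYP-D3(BJ)/def2-SVP in the gas phase. Next to that, at B3LYP-D3(BJ)/def2-SVP in the gas phase, free energy (low modes after Grimme, 1 M) in place of electronic energy lowers the barrier, counted from the reactant at its lowest located minimum, by 3.9 kcal/mol.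

So far each barrier has been counted from the reactant at its lowest located minimum. From where else can we count? The minimum at the reactant end of the path is a starting point of its own, and from it the calculation has a barrier of 33.1 kcal/mol above the minimum at the reactant end of the path, in electronic energy at ωB97M-V/def2-TZVP//B3LYP-D3(BJ)/def2-SVP in the gas phase.

Where does the step lead? The step carries a reaction energy that comes to 10.3 kcal/mol between the minima at the two ends of the path, in electronic energy at ωB97M-V/def2-TZVP//B3LYP-D3(BJ)/def2-SVP in the gas phase. The path also has a reaction energy that comes to 1.0 kcal/mol between the minima at the two ends of the path, in electronic energy at B3LYP-D3(BJ)/def2-SVP in the gas phase.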